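As drawn, `Fc1ccccc1[C@H:9]([CH:2]=[CH2:8])[O:5][C:3]#[N:6]` carries three groups on the saturated carbon C9: a fluorinated phenyl ring, with the fluorine next to the point of attachment, a vinyl group made of C2 and C8, and a cyanate group bound through O5. C8 is an unsubstituted methylene end, and N6 is the free terminus of the cyanate. On the way to `Fc1ccccc1/[CH:9]=[CH:2]/[CH2:8][N:6]=[C:3]=[O:5]`, N6-C8 forms and O5-C9 breaks. C2-C8 drops to a single bond, C3-N6 drops from a triple to a double bond, and C9-C2 and O5-C3 each rise to a double bond. The reacting atoms form a ring of six atoms at the transition state, and the carbon chain passes from oxygen to nitrogen.

From the structures alone, the forecaster reasoned that the departing bond at C9 is secondary and benzylic and should therefore give way readily. It reasoned that the unsubstituted C8 should be open to the incoming nitrogen. The fluorine was expected to dampen slightly any positive character at C9, and that effect was expected to stay small. For the reaction energy, the forecaster argued that the isocyanate should be the better arrangement of the same three atoms. It also expected the relocated alkene to profit from conjugation with the ring.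

A convention comes before any energy: unless something else is named, an energy here is an electronic energy at ωB97M-V/def2-TZVP on geometries from B3LYP-D3(BJ)/def2-SVP in the gas phase, and a barrier is counted from the reactant at its lowest located minimum. For this saddle point the calculation gives a 14.9 kcal/mol barrier in electronic energy above the reactant at its lowest located minimum at ωB97M-V/def2-TZVP//B3LYP-D3(BJ)/def2-SVP in the gas phase. The blind forecast of 19.0 kcal/mol for the barrier in electronic energy above the reactant at its lowest located minimum at ωB97M-V/def2-TZVP//B3LYP-D3(BJ)/def2-SVP in the gas phase lies 4.1 kcal/mol over the calculated value. On the balance between the two sides, the blind forecast of -24.0 kcal/mol for the reaction energy in electronic energy between the separate, relaxed molecules of the two sides at ωB97M-V/def2-TZVP//B3LYP-D3(BJ)/def2-SVP in the gas phase lies 4.7 kcal/mol over the calculated value.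

The same saddle point can be quoted in further kinds of energy. Including the vibrational ground state yields a 13.9 kcal/mol barrier in electronic energy with zero-point energy above the reactant at its lowest located minimum at ωB97M-V/def2-TZVP//B3LYP-D3(BJ)/def2-SVP in the gas phase. The thermal step beyond that leads to a 13.6 kcal/mol barrier in enthalpy above the reactant at its lowest located minimum at ωB97M-V/def2-TZVP//B3LYP-D3(BJ)/def2-SVP in the gas phase. The free energy of activation is the difference in free energy between the transition state and the reactant, and it is the quantity that enters a rate expression. In its harmonic form the result is a 14.3 kcal/mol barrier in free energy (harmonic, 1 atm) above the reactant at its lowest located minimum at ωB97M-V/def2-TZVP//B3LYP-D3(BJ)/def2-SVP in the gas phase.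

The level of theory is the other variable at hand: with the saddle point and the minima on both sides kept as optimised at B3LYP-D3(BJ)/def2-SVP, the barrier in electronic energy above the reactant at its lowest located minimum in the gas phase comes to 9.8 kcal/mol at B3LYP-D3(BJ)/def2-SVP, 13.4 kcal/mol at PBE0-D3(BJ)/def2-SVP, 13.8 kcal/mol at ωB97X-D/def2-TZVP and 14.9 kcal/mol at ωB97M-V/def2-TZVP. Against the level of the geometry itself, in electronic energy in the gas phase, the change from B3LYP-D3(BJ)/def2-SVP to PBE0-D3(BJ)/def2-SVP//B3LYP-D3(BJ)/def2-SVP raises the barrier, counted from the reactant at its lowest located minimum, by 3.6 kcal/mol. Likewise, in electronic energy in the gas phase, the change from B3LYP-D3(BJ)/def2-SVP to ωB97X-D/def2-TZVP//B3LYP-D3(BJ)/def2-SVP raises the barrier, counted from the reactant at its lowest located minimum, by 4.1 kcal/mol.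

Returning to the free energy, with the alternative handling of the low modes and the solution-type standard state, the optimised structures yield a 14.1 kcal/mol barrier in free energy (low modes after Grimme, 1 M) above the reactant at its lowest located minimum at ωB97M-V/def2-TZVP//B3LYP-D3(BJ)/def2-SVP in the gas phase.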